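`[CH2:3]=[N+:5]=[N-:8].O=[N+]([O-])/[CH:1]=[CH:7]/C1CC1`

Student: If I quote a barrier for diazomethane adding to this nitroalkene, how high is it, and what does the number become when the level is changed?

Tutor: Begin with the bonds. Two bonds form: C3-C7 forms and N8-C1 forms. The partners are `[CH2:3]=[N+:5]=[N-:8]` and `O=[N+]([O-])/[CH:1]=[CH:7]/C1CC1`, and the product is `O=[N+]([O-])[C@@H:1]1[N:8]=[N:5][CH2:3][C@H:7]1C1CC1`. Read the labels off these drawings. C3 is the methylene end of the three-atom chain, N5 is its middle atom and carries the positive formal charge, and N8 is the terminal nitrogen with the negative formal charge. In the alkene, C1 bears the nitro group and C7 bears the cyclopropyl group. The carbon end of the chain is thus joined to the cyclopropyl-bearing carbon, and the nitrogen end to the nitro-bearing carbon. Within the partners, C3-N5 drops to a single bond, and C7-C1 drops to a single bond. The drawn product is a ring of five members with a nitrogen-nitrogen double bond in it, and the cyclopropyl and nitro groups stand on neighbouring ring carbons. At the saddle point the reacting atoms C3, N5, N8, C1 and C7 form a ring of five atoms.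

Now the energy. A convention comes before any number: energies are given in electronic energy at B3LYP-D3(BJ)/def2-SVP in the gas phase, unless something else is named, and a barrier is counted from the separated molecules. The saddle point and the minima on both sides were optimised at that level, and every other level named below is a single point on those geometries. How high is the climb at the geometry's own level? The optimised structures yield an 8.0 kcal/mol barrier in electronic energy above the separated molecules at B3LYP-D3(BJ)/def2-SVP in the gas phase. Where does the reaction end up? The same level has a reaction energy of -28.2 kcal/mol in electronic energy between the separate, relaxed molecules of the two sides at B3LYP-D3(BJ)/def2-SVP in the gas phase.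

What does the dispersion term contribute? Here at B3LYP-D3(BJ)/def2-SVP, in electronic energy, the D3(BJ) dispersion term lowers the barrier, counted from the separated molecules, by 7.1 kcal/mol. On the same geometries, the calculation then finds a 15.1 kcal/mol barrier in electronic energy above the separated molecules at B3LYP/def2-SVP//B3LYP-D3(BJ)/def2-SVP in the gas phase, along with a reaction energy of -21.6 kcal/mol in electronic energy between the separate, relaxed molecules of the two sides at B3LYP/def2-SVP//B3LYP-D3(BJ)/def2-SVP in the gas phase.

Keep that uncorrected level's name in mind and take the other basis set next. For it, going from B3LYP-D3(BJ)/def2-SVP to B3LYP/6-31G(d)//B3LYP-D3(BJ)/def2-SVP, in electronic energy in the gas phase, raises the barrier, counted from the separated molecules, by 5.6 kcal/mol. The value itself is a 13.6 kcal/mol barrier in electronic energy above the separated molecules at B3LYP/6-31G(d)//B3LYP-D3(BJ)/def2-SVP in the gas phase, and beside it stands a reaction energy of -25.1 kcal/mol in electronic energy between the separate, relaxed molecules of the two sides at B3LYP/6-31G(d)//B3LYP-D3(BJ)/def2-SVP in the gas phase.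

What happens with that basis set under another name? In this case going from B3LYP-D3(BJ)/def2-SVP to M06-2X/6-31G(d)//B3LYP-D3(BJ)/def2-SVP, in electronic energy in the gas phase, moves the barrier, counted from the separated molecules, by 0.2 kcal/mol, which counts as about the same. On those geometries the result is an 8.2 kcal/mol barrier in electronic energy above the separated molecules at M06-2X/6-31G(d)//B3LYP-D3(BJ)/def2-SVP in the gas phase, with a reaction energy of -37.6 kcal/mol in electronic energy between the separate, relaxed molecules of the two sides at M06-2X/6-31G(d)//B3LYP-D3(BJ)/def2-SVP in the gas phase.

One level remains. For this one, going from B3LYP-D3(BJ)/def2-SVP to PBE0-D3(BJ)/def2-TZVP//B3LYP-D3(BJ)/def2-SVP, in electronic energy in the gas phase, moves the barrier, counted from the separated molecules, by 0.6 kcal/mol, which counts as about the same. Again on those geometries, the step shows an 8.7 kcal/mol barrier in electronic energy above the separated molecules at PBE0-D3(BJ)/def2-TZVP//B3LYP-D3(BJ)/def2-SVP in the gas phase, and for the whole step a reaction energy of -33.6 kcal/mol in electronic energy between the separate, relaxed molecules of the two sides at PBE0-D3(BJ)/def2-TZVP//B3LYP-D3(BJ)/def2-SVP in the gas phase.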